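Take the reaction as drawn and look at which groups sit on its reacting atoms: `CS[C:1](=[S:3])[O:9][CH2:7][CH2:4]C(N)=O>>CS[C:1]([SH:3])=[O:9].NC(=O)[CH:4]=[CH2:7]`. The step drawn here, read from left to right, is a Chugaev elimination. What do you see at C1? C1 carries three things: a methylthio group, a double bond to S3 and a single bond to O9. That makes the reactant a xanthate ester. And what lies beyond O9? O9 is bonded to C7, a methylene carbon, and C7 is bonded to C4, a second methylene carbon. C4 bears the primary amide group through that group's carbonyl carbon, and it also bears H4, the one hydrogen that moves in this step. The sulfur S3 and the hydrogen H4 thus stand at opposite ends of the reacting chain.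

Which bonds have to break? You can count two of them: H4-C4 and C7-O9. Which bond forms? Just one: H4-S3, and with it H4 passes from carbon to sulfur. At the saddle point the reacting atoms form a ring of six atoms: S3, C1, O9, C7, C4 and H4.

What comes out? One molecule goes in and two leave. The piece that holds C1 leaves as `CS[C:1](=[O:9])[SH:3]`: O9-C1 rises to a double bond, C1-S3 drops to a single bond, and S3 now bears the former H4, while the methylthio group stays on C1. The other piece is acrylamide, `[CH2:7]=[CH:4]C(N)=O`: C4-C7 rises to a double bond, the amide group stays on C4, and C7 is now a methylene end.

Electronic energies in the gas phase, barriers from the reactant at its lowest located minimum; both levels on geometries from B3LYP-D3(BJ)/def2-SVP. 36.1 kcal/mol at B3LYP-D3(BJ)/def2-SVP, 42.8 kcal/mol at ωB97M-V/def2-TZVP: this step's barrier moves by +6.7 kcal/mol between the two. The 94 steps of its class computed alike show +6.1 kcal/mol in the median for that change, eight of ten between +5.3 kcal/mol and +7.6 kcal/mol: this step lies inside that span. The barrier at B3LYP-D3(BJ)/def2-SVP with the class's median added came within 1.5 kcal/mol of the barrier at ωB97M-V/def2-TZVP in eight of ten or more of these steps: allow for as much on a next step of the class. On this step itself 36.1 kcal/mol with the median added gives 42.2 kcal/mol, 0.6 kcal/mol from the 42.8 kcal/mol at ωB97M-V/def2-TZVP: within that allowance; with nothing added the two barriers lie 6.7 kcal/mol apart; this step is one of the 94 steps counted.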